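Begin with what holds still: every bond survives this step, and the fused ring pair, the fluorine-bearing benzene ring and the furan each keep their atoms. Here is the molecule, drawn alike at both ends of the step: `c1ccnc2nc(-c3c[c:6](c(cc3)F)[NH:3][C:2](=[O:8])[c:4]3[o:7]cc[cH:5]3)oc21`

What moves? The motion is a turn around the carbon-nitrogen bond of an N-aryl amide. Read the axis off the drawing: C2 carries O8 and, through C4, the furan, while N3 carries H3 and, through C6, the benzene ring. Fluorine sits on the ring atom next to C6. The neural network potential OrbMol v2 gave energies and coordinates.

The forecaster had the drawing, the kind of step and a note on the starting form, and no number. It reasoned that turning about the partial double bond of a secondary amide broke the overlap between the nitrogen lone pair and the carbonyl, and it took the start, with H3 beside O8, for the less favoured arrangement, with the aryl ring forced out of plane beside the furan. The end, with C6 beside O8, looked better to it: the ring could lie almost flat, H3 could reach O7 and the ortho fluorine, and the dipoles lined up better. It therefore judged the step downhill, by more than in a plain anilide. It set the barrier from the favoured form a little under that of simple alkyl amides, as it thought the aryl ring and the furan both competed for the electrons of nitrogen (a mistake for the furan, which instead competes with nitrogen to donate into the carbonyl), and then counted the climb from the higher start. At the saddle point it pictured nitrogen pyramidalising and the lone pair leaving the carbonyl, which stretched C2-N3 toward a single bond.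

Now turn to the calculation. Barriers start from the starting form, as gas-phase electronic energy. How tall is the step? The path crosses a 10.6 kcal/mol barrier. One starting conformer stands behind the barrier. The guess of 12.5 kcal/mol for the barrier came out 1.9 kcal/mol too high. Where does the path end? The second minimum sits 2.5 kcal/mol below the first. That leaves a return barrier of 13.1 kcal/mol. The guess of -4.5 kcal/mol for end minus start turned out 2.0 kcal/mol too low.

What happens on the axis itself? C2-N3 moves from 1.38 Å through 1.44 Å in the transition structure to 1.37 Å. On the axis at the saddle point the forecaster named 1.43 Å, which is 0.01 Å too short. The sum of the three bond angles at N3 goes from 359° at the start to about 340° at the saddle and to 360° at the end. Which atoms trade places? The side of O8 is held by H3 at the start and by C6 at the end. The torsion O8-C2-N3-H3 is about 10° at the start, 69° at the saddle and about -175° at the end. At the transition state the torsion angle O8-C2-N3-C6 comes to -64°; it is about -155° at the start and about 0° at the end. At the saddle point H3 and C6 straddle the carbonyl plane and lean toward O8. Does the rest of the molecule hold still? The group joined through N3-C6 turns as well. And the furan? At the saddle point the twist about C2-C4 (zero when flat) comes to about 0°; it is about 25° at the start and about 0° at the end. C2-C4 is 1.48 Å at the start, 1.46 Å in the transition state and 1.48 Å at the end. What of H3 and O7, the pair the forecaster linked at the end? The distance H3···O7 goes from 3.8 Å at the start to 3.4 Å at the saddle point and to 2.3 Å at the end. OrbMol v2 imitates ωB97M-V with def2-TZVPD. C2-O8 runs from 1.21 Å through 1.20 Å at the transition state to 1.21 Å. Just one of the two paths over the top was calculated.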